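Take one diene and two aldehydes that differ only at the end of the side chain: what does that swap do to the barrier of the ring closure?

The diene is `[CH2:1]=[CH:2]/[CH:3]=[CH:9]/C(F)(F)F`, a chain of four carbons with a methylene end at C1 and a trifluoromethyl group on C9. In the dimethylcarbamoyl member it meets the aldehyde `CN(C)C(=O)CC=O` and closes a six-membered ring: `FC(F)(F)/[CH:9]=[CH:3]/[CH:2]=[CH2:1].CN(C)C(=O)C[CH:8]=[O:5]>>CN(C)C(=O)C[C@@H:8]1[CH2:1][CH:2]=[CH:3][C@@H:9](C(F)(F)F)[O:5]1`. In the 4-bromophenyl member the partner is `O=CCc1ccc(Br)cc1`, and the drawing runs the same way: `FC(F)(F)/[CH:9]=[CH:3]/[CH:2]=[CH2:1].Brc1ccc(C[CH:8]=[O:5])cc1>>FC(F)(F)[C@@H:9]1[CH:3]=[CH:2][CH2:1][C@@H:8](Cc2ccc(Br)cc2)[O:5]1`.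

Read the drawing like any reaction scheme. C1-C8 forms, and C9-O5 forms. C8-O5 drops to a single bond. C1-C2 drops to a single bond, C3-C9 drops to a single bond, and C2-C3 rises to a double bond.

Now find the change. C8 carries a methylene carbon, and that methylene carries the group that differs. The group itself is attached to no reacting atom: one methylene carbon stands between it and C8. That leaves three plain questions for anyone who swaps a side chain. Does a group placed there reach the barrier at all? Does it touch the bond at C8 in a way that sets it apart from the bond at the other end of the new ring? Does it shift where the step ends?

Energies come into it at this point, and unless something else is named, barriers are counted from the separated molecules and given in electronic energy, in the gas phase, at ωB97M-V/def2-TZVP//B3LYP-D3(BJ)/def2-SVP. In the calculation, from the dimethylcarbamoyl member to the 4-bromophenyl member the barrier in electronic energy above the separated molecules at ωB97M-V/def2-TZVP//B3LYP-D3(BJ)/def2-SVP in the gas phase goes up by 1.8 kcal/mol, from 23.4 kcal/mol to 25.2 kcal/mol.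

Next, the two transition states, one beside the other. In each member the reacting atoms form a ring of six atoms, and the shape is exo. The bond to ask about next is C1-C8, at the carbon that carries the side chain. Then comes C9-O5, at the other end of the ring. How long is each in the two members, how far has each come, and how evenly do they change? For the last two questions, the bond orders are of Wiberg's kind, in the IAO basis, at B3LYP-D3(BJ)/def2-SVP. Set side by side, the two members are about the same in the C1-C8 distance, the C9-O5 distance, the mean share of their change in bond order that the two forming bonds have made and the synchronicity, all at the transition state. As for the place of the saddle point on the path, the transition state is central in both members.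

The step ends in the ring, with the trifluoromethyl group on C9 and the side chain on C8. For that end of the path, the reaction energy in electronic energy between the separate, relaxed molecules of the two sides at ωB97M-V/def2-TZVP//B3LYP-D3(BJ)/def2-SVP in the gas phase for the dimethylcarbamoyl member, -29.6 kcal/mol, and that for the 4-bromophenyl member, -29.6 kcal/mol, are about the same.

Last comes the same pair of barriers at the level that gave the geometries: the barrier in electronic energy above the separated molecules at B3LYP-D3(BJ)/def2-SVP in the gas phase for the dimethylcarbamoyl member, 15.8 kcal/mol, is lower than that for the 4-bromophenyl member, 18.7 kcal/mol.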